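Which bonds change in the step `CO[B:5](OC)[C@H:3]1[CH:4]=[CH:8][C:2](Cl)=[CH:6]1>>CO[B:5](OC)[C@@H:4]1[CH:3]=[CH:6][C:2](Cl)=[CH:8]1`, and what does the calculation give for its barrier? The bond B5-C4 has to form and the bond B5-C3 has to break. As drawn, from left to right, this step is a [1,5]-sigmatropic shift of a boryl group around a cyclopentadiene ring. The two sides of this step are mirror images of one molecule, which a drawing without stereo marks does not show: the step is degenerate. The reactant is a five-membered carbon ring, with atoms C3, C4, C8, C2 and C6 in that order, drawn with double bonds C4-C8 and C2-C6. C3 is its one ring carbon bonded to four atoms: it carries one hydrogen and the boryl group, whose boron B5 bears two methoxy groups. C4, C8 and C6 each carry one hydrogen, and C2 carries the chlorine. C4, the atom that receives B5, is a ring neighbour of C3 and an end of the double bond C4-C8. The product has B5 on C4, which now bears boron and one hydrogen, and C3 now bears one hydrogen alone. C3-C6 rises to a double bond and C8-C2 rises to a double bond, while C4-C8 drops to a single bond and C2-C6 drops to a single bond. Gas phase, electronic energies, barriers from the reactant at its lowest located minimum; the geometries come from B3LYP-D3(BJ)/def2-SVP. +1.1 kcal/mol: by so much this step's barrier moves from B3LYP-D3(BJ)/def2-SVP, 16.5 kcal/mol, to B3LYP-D3(BJ)/def2-TZVP, 17.6 kcal/mol. The moves of 92 steps computed alike in its class have the median +0.8 kcal/mol; eight of ten are found in the span from +0.3 kcal/mol to +1.5 kcal/mol: this step lies inside that span. For a next step computed alike, put the B3LYP-D3(BJ)/def2-TZVP barrier at the B3LYP-D3(BJ)/def2-SVP barrier plus the class's median, allowance 0.7 kcal/mol: among the steps counted the allowance covered eight of ten or more. This step's own barriers, 16.5 kcal/mol at B3LYP-D3(BJ)/def2-SVP and 17.6 kcal/mol at B3LYP-D3(BJ)/def2-TZVP, differ by 1.1 kcal/mol; the class's median added gives a sum of 17.3 kcal/mol, 0.3 kcal/mol away: within the allowance. The 92 steps counted include this step.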